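Notes to self on the ylide plus bromoalkyne step. What the forecaster could see: the two drawn reactants, the drawn product, the list of bonds that change, the level and the medium. What it could not see: any energy, any length, any bond order from the calculation.

The structures, read off as drawn: partner A is `[CH2-:9]/[N+:1](C)=[CH:6]/C`, which bears N1, C6 and C9, and partner B is `C[C:7]#[C:8]Br`, which bears C7 and C8. In partner A the positive nitrogen N1 sits between the methylene carbon C9, which carries the formal negative charge, and C6, which bears a methyl group. In partner B the triple bond joins C7, with a methyl group, and C8, with the bromine. The product `C[C:7]1=[C:8](Br)[CH2:9][N:1](C)[C@H:6]1C` is a five-membered ring. C6-C7 forms and C9-C8 forms, C7-C8 drops to a double bond, and N1-C6 drops to a single bond.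

Now the forecast. The forecaster reasoned that an ylide of this kind is a very reactive dipole, so the electronic part of the barrier should be low. It reasoned that an alkyne would be a somewhat reluctant partner and that the methyl group on C7 would deactivate it further. The forecaster thought that the bromine would make C8 the more electrophilic end of the triple bond. It expected an added cost for bringing two molecules together in the gas phase, and that is how its guessed barrier was reached. For the lengths, the forecaster argued that C9 should be the more nucleophilic end of the ylide and would meet the more electrophilic C8. The forecaster pictured C6 and C7, each with a methyl group, as the less willing pair, so C9-C8 was expected to be the shorter of the two contacts at the saddle point. The forecaster judged the reaction to be strongly exergonic, so the saddle point should come early, with long forming bonds.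

On to the calculation, geometry to begin with. The reacting atoms form a ring of five atoms at the saddle point, and the optimised structure has C6-C7 measuring 2.80 Å at the transition state. For this contact, the forecast of 2.40 Å for C6-C7 was 0.40 Å too short. The other contact comes out as C9-C8 measuring 2.66 Å. The forecast of 2.20 Å for C9-C8 was 0.46 Å too short. For scale, the finished ring has C6-C7 measuring 1.53 Å at the product end of the path and C9-C8 measuring 1.51 Å.

Next question: how far have the bonds come? A convention is needed here: by bond order is meant the Wiberg bond order in the IAO basis, by charge the IAO charge, at B3LYP-D3(BJ)/def2-SVP. Computed for the two contacts, the bond order of C6-C7 at the transition state, 0.10, and that of C9-C8, 0.13, are about the same. Inside partner B the saddle point keeps a bond order of 2.65 for C7-C8 at the transition state. In terms of progress, on average the two forming bonds stand at 11% of their change in bond order. On the position of the saddle point, the blind forecast that the transition state would be early holds: the saddle point is early.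

Orbitals, for my own later reference: the gap from the HOMO of partner A to the LUMO of partner B at B3LYP-D3(BJ)/def2-SVP, 4.2 eV, is smaller than the gap from the HOMO of partner B to the LUMO of partner A at B3LYP-D3(BJ)/def2-SVP, 7.1 eV.

Last, the energies. Convention: the level is ωB97M-V/def2-TZVP//B3LYP-D3(BJ)/def2-SVP in the gas phase and the energies are given in free energy (harmonic, 1 atm), unless something else is named; a barrier is counted from the separated molecules. Across the whole step the calculation gives a -79.6 kcal/mol reaction energy in free energy (harmonic, 1 atm) between the separate, relaxed molecules of the two sides at ωB97M-V/def2-TZVP//B3LYP-D3(BJ)/def2-SVP in the gas phase. The climb to the saddle point comes out as a 12.2 kcal/mol barrier in free energy (harmonic, 1 atm) above the separated molecules at ωB97M-V/def2-TZVP//B3LYP-D3(BJ)/def2-SVP in the gas phase. Against that number, the blind forecast of 20.0 kcal/mol for the barrier in free energy (harmonic, 1 atm) above the separated molecules at ωB97M-V/def2-TZVP//B3LYP-D3(BJ)/def2-SVP in the gas phase was 7.8 kcal/mol too high.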